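Two bonds have to be made in `C=C/C=C/[c:3]1o[cH:5][cH:1][cH:4]1.O=C1C=CC(=O)[CH:8]=[C:7]1Br>>C=C/C=C/[C@:3]12O[C@H:5]([CH:1]=[CH:4]1)[C@@H:8]1C(=O)C=CC(=O)[C@:7]21Br`: C3-C7 and C5-C8. No bond has to break outright. C3 and C5 are the two carbons beside oxygen in the five-membered ring, and C3 carries the open chain. C7 carries bromine, C8 carries hydrogen, and those two share a double bond in the six-membered ring. C3-C4, C1-C5 and C7-C8 each drop to a single bond. C4-C1 rises to a double bond. The ring oxygen ends up as a bridge between C3 and C5. The step drawn here, read from left to right, is a Diels-Alder reaction. The reacting atoms form a ring of six atoms at the transition state, and its shape is endo.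

So what is the barrier of this step? Which kind of energy do I quote, and from which zero do I count? I take these in turn. I fix my convention now: what follows is electronic energy at ωB97M-V/def2-TZVP on geometries from B3LYP-D3(BJ)/def2-SVP in the gas phase, with each barrier counted from the separated molecules, wherever nothing else is named. On that footing the step has a barrier of 12.8 kcal/mol in electronic energy above the separated molecules at ωB97M-V/def2-TZVP//B3LYP-D3(BJ)/def2-SVP in the gas phase.

Now I walk through the kinds of energy. Zero-point energy comes next, and I write down a barrier of 14.0 kcal/mol in electronic energy with zero-point energy above the separated molecules at ωB97M-V/def2-TZVP//B3LYP-D3(BJ)/def2-SVP in the gas phase. Enthalpy is my next stop, with a barrier of 13.4 kcal/mol in enthalpy above the separated molecules at ωB97M-V/def2-TZVP//B3LYP-D3(BJ)/def2-SVP in the gas phase. Then comes free energy, where I find a barrier of 28.5 kcal/mol in free energy (harmonic, 1 atm) above the separated molecules at ωB97M-V/def2-TZVP//B3LYP-D3(BJ)/def2-SVP in the gas phase. The treatment of low modes after Grimme gives each vibration an entropy between that of a harmonic oscillator and that of a free rotor, closer to the rotor the softer the vibration, while zero-point energy and enthalpy stay harmonic. With that treatment I note a barrier of 29.2 kcal/mol in free energy (low modes after Grimme, 1 atm) above the separated molecules at ωB97M-V/def2-TZVP//B3LYP-D3(BJ)/def2-SVP in the gas phase. The standard state is the last thing to change. The harmonic treatment now stands at a barrier of 26.6 kcal/mol in free energy (harmonic, 1 M) above the separated molecules at ωB97M-V/def2-TZVP//B3LYP-D3(BJ)/def2-SVP in the gas phase. The Grimme treatment stands at a barrier of 27.3 kcal/mol in free energy (low modes after Grimme, 1 M) above the separated molecules at ωB97M-V/def2-TZVP//B3LYP-D3(BJ)/def2-SVP in the gas phase.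

Next, the starting point. The two partners also form a complex, a minimum at the reactant end of the path. I move my zero there and get a barrier of 20.3 kcal/mol in electronic energy above the complex of the two partners at ωB97M-V/def2-TZVP//B3LYP-D3(BJ)/def2-SVP in the gas phase. My last free energy, recounted from there, becomes a barrier of 22.2 kcal/mol in free energy (low modes after Grimme, 1 M) above the complex of the two partners at ωB97M-V/def2-TZVP//B3LYP-D3(BJ)/def2-SVP in the gas phase. How far apart do the two zeros lie? Counted from the complex of the two partners the barrier in electronic energy at B3LYP-D3(BJ)/def2-SVP in the gas phase is 11.1 kcal/mol higher than counted from the separated molecules. Keep basis-set superposition in mind: with a double-zeta basis, partners that sit close use each other's basis functions, so the complex and the saddle point both come out a few kcal/mol too low relative to the separated molecules.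

Where does the step lead? The path has a reaction energy of 12.4 kcal/mol in electronic energy between the minima at the two ends of the path at B3LYP-D3(BJ)/def2-SVP in the gas phase. It has a reaction energy of 0.7 kcal/mol in electronic energy between the minima at the two ends of the path at ωB97M-V/def2-TZVP//B3LYP-D3(BJ)/def2-SVP in the gas phase.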